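`CC(=O)[N-:3][N+:4](C)=[CH2:9].C[C:5]#[CH:2]>>CC(=O)[N:3]1[N:4](C)[CH2:9][CH:2]=[C:5]1C`

`CC(=O)[N-:3][N+:4](C)=[CH2:9].CS[C:5]#[CH:2]>>CS[C:5]1=[CH:2][CH2:9][N:4](C)[N:3]1C(C)=O`

Taken from left to right as drawn, the one reaction is a 1,3-dipolar cycloaddition of an azomethine imine to an alkyne and so is the other.

The same azomethine imine stands on the left-hand side of the methyl member and of the methylthio member: N3 carries the acetyl group and the negative formal charge, N4 carries a methyl group and the positive formal charge, and N4 is double-bonded to the methylene carbon C9. Beside it stands a terminal alkyne, in which C2 bears hydrogen and is triple-bonded to C5. The right-hand side of each member is one neutral molecule, with a five-membered ring of N3, N4, C9, C2 and C5. That side has two bonds that the left-hand side lacks: C9-C2 forms between the methylene carbon and the hydrogen-bearing alkyne carbon, and N3-C5 forms between the acetyl-bearing nitrogen and the other alkyne carbon. No atoms are parted in the drawing; C9-N4 drops to a single bond, C2-C5 drops to a double bond, and both formal charges are gone. The one group changed is the substituent on C5: a methyl group in the methyl member, a methylthio group, attached through sulfur, in the methylthio member. On the left-hand side it sits on the alkyne carbon C5, an atom whose bonds change; on the right-hand side it sits on that same atom, now the ring carbon holding N3-C5 and C2-C5.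

Neither kind of energy has structures of its own: structures and harmonic frequencies are those of B3LYP-D3(BJ)/def2-SVP; only the kind of energy changes; level and medium stay B3LYP-D3(BJ)/def2-SVP and the gas phase; a difference of 1.0 kcal/mol or less is too close to call; above that, the lower reaction energy is the more negative or less positive one; both reaction energies are defined alike: the difference between the separate, relaxed molecules of the two sides, with the left-hand side subtracted; each free energy is that of ideal gases at 1 atm and 298.15 K; two molecules end as one in both reactions: translation and rotation are given up for vibration, a loss of entropy that the free energy counts and the electronic energy does not.

The reaction energies in electronic energy are -64.1 kcal/mol (the methyl member) and -63.7 kcal/mol (the methylthio member); with a difference of 0.4 kcal/mol no lower member is named.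

In free energy, -46.7 kcal/mol is computed as the reaction energy of the methyl member, -45.2 kcal/mol as that of the methylthio member, so that the methyl member lies 1.5 kcal/mol lower.

The difference, the methylthio member's reaction energy less the methyl member's, is itself a reaction energy: that of a formal exchange, the methylthio member's reaction run forwards and the methyl member's run backwards.

The step from electronic energy to free energy changes the reaction energy of the methyl member by +17.4 kcal/mol and that of the methylthio member by +18.5 kcal/mol; that takes the difference from +0.4 kcal/mol to +1.5 kcal/mol: a change of 1.1 kcal/mol.

For this class the count runs over 79 pairs, which draw on 92 reactions: signs aside, the median is 17.6 kcal/mol for a reaction energy's shift and 0.7 kcal/mol for a difference's change, and 1.1 kcal/mol bounds the change in eight pairs out of ten; for the 55 pairs that can be ranked in electronic energy, the ranking in free energy is the same in 54, reversed in none and too close to call in 1; this pair was itself counted.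

For one more pair from the class, no correction is applied: the difference in electronic energy is taken over in free energy, and eight times out of ten that misses by 1.1 kcal/mol or less; in 54 of the 55 ranked pairs the lower member stays the same; the 0.7 kcal/mol of a difference compares with 17.6 kcal/mol for a reaction energy on its own: at least double; the 1.1 kcal/mol reflects how the differences scatter, not how accurate the harmonic treatment is.

The rule, applied to this pair, misses by 1.1 kcal/mol, within the 1.1 kcal/mol allowed; in electronic energy no lower member can be named, while in free energy the methyl member lies lower.

How often such an estimate holds was counted on some computed cases of the class; for further cases it may hold less often.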